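`CC(=O)O[C:1]1=[CH:6][CH:9]=[C:12](C)[CH2:3][CH2:13]1.[CH:4]#[CH:7]`

Notes to self on this one. Two bonds have to form, H3-C4 and H13-C7, and two have to break, H3-C3 and C13-H13. The reaction as drawn: `CC(=O)O[C:1]1=[CH:6][CH:9]=[C:12](C)[CH2:3][CH2:13]1.[CH:4]#[CH:7]>>CC(=O)O[c:1]1[cH:6][cH:9][c:12](C)[cH:3][cH:13]1.[CH2:4]=[CH2:7]`. As drawn, from left to right, this step is a transfer of two hydrogens from a cyclohexadiene to an alkyne, drawn as one step.

Reading the drawing carefully. The ring of `CC(=O)O[C:1]1=[CH:6][CH:9]=[C:12](C)[CH2:3][CH2:13]1` has six members. C1 carries the oxygen of the ester group and C12 carries the methyl group. C1-C6 and C9-C12 are drawn double, and C6-C9 is drawn single. C3 and C13 are neighbours in the ring, each a methylene carbon, and each gives up one hydrogen: H3 leaves C3 and H13 leaves C13. Both hydrogens end up on the two carbons of `[CH:4]#[CH:7]`: the former H3 on C4, the former H13 on C7. C4-C7 is drawn triple in the alkyne and double in `C=C`. The ring appears as the benzene ring of `CC(=O)O[c:1]1[cH:6][cH:9][c:12](C)[cH:3][cH:13]1`, with the ester oxygen on C1 and the methyl group on C12. Only hydrogens pass from one molecule to the other.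

Conventions for everything below. For the bonds, bond orders are Wiberg bond orders in the IAO basis and charges are IAO charges. For the numbers, unless the sentence names something else, read every energy as electronic energy at B3LYP-D3(BJ)/def2-SVP in the gas phase and every barrier as measured from the complex of the two partners.

Now along the path from the reactant end, watching H3 between C3 and C4, and H13 between C13 and C7. Once 2% of the stretch of the path in which the bonds change lies behind, the electronic energy at B3LYP-D3(BJ)/def2-SVP in the gas phase has come to 11.8 kcal/mol above the complex of the two partners; H3-C4 measures 1.95 Å (bond order 0.05), H13-C7 measures 1.91 Å (0.05), H3-C3 measures 1.10 Å (0.89), C13-H13 measures 1.10 Å (0.88).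

Where does the transition state lie? The transition state lies at 51% of the stretch of the path in which the bonds change.

How high is that saddle point? The calculation gives a barrier of 27.7 kcal/mol above the complex of the two partners, in electronic energy at B3LYP-D3(BJ)/def2-SVP in the gas phase. Beside it stands a barrier of 37.3 kcal/mol above the complex of the two partners, in electronic energy at ωB97M-V/def2-TZVP//B3LYP-D3(BJ)/def2-SVP in the gas phase.

Is the transition state early or late? Early or late is judged here by the bond orders: on average the four forming and breaking bonds have come 36% of their way at the transition state (early under 40%, late over 60%), which makes it early; the place on the way, in per cent of the stretch, is a second measure.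

How far along is each of the four bonds there? H3-C4, H13-C7, H3-C3 and C13-H13 are about equally far along at the transition state.

Do the new bonds H13-C7 and H3-C4 change together or one after the other, and what about H3-C3 and C13-H13? Along the path H13-C7 and H3-C4 change together, and along the path H3-C3 and C13-H13 change together. Along the path the bonds change in one stage.

The next place to look is the same set of four: H3-C4, H13-C7, H3-C3 and C13-H13. Once 75% of the stretch of the path in which the bonds change lies behind, the electronic energy at B3LYP-D3(BJ)/def2-SVP in the gas phase has come to 3.7 kcal/mol below the complex of the two partners; H3-C4 measures 1.12 Å (bond order 0.82), H13-C7 measures 1.11 Å (0.81), H3-C3 measures 1.66 Å (0.13), C13-H13 measures 1.63 Å (0.13).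

From the point at 75% of that stretch the energy has 46.9 kcal/mol yet to fall to the minimum at the product end of the path. The step as a whole has a reaction energy that comes to -50.6 kcal/mol between the minima at the two ends of the path, in electronic energy at B3LYP-D3(BJ)/def2-SVP in the gas phase.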